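`[H]/N=C(/C)N(C)[C:4](=C)[N+:9]#[C-:5]`

Start at C4 and the groups around it in the drawing: `[H]/N=C(/C)N(C)[C:4](=C)[N+:9]#[C-:5]>>[H]/N=C(/C)N(C)[C:4](=C)[C:5]#[N:9]`. In this step, as in every member of its class, a carbon-carbon bond forms and a carbon-nitrogen bond breaks; the members are steps that start from one molecule, all from a public data set and recomputed here. Of a structure only the changing bonds, and which of them have an atom in common, decide on membership; 10 non-hydrogen atoms is the largest member's size. The reactant is an open-chain alkene that carries an amidine nitrogen and an isocyano group on the same carbon, C4. A double bond joins C4 to a terminal methylene group. The amidine nitrogen on C4 bears a methyl group, and its remaining bond runs to the amidine carbon, which holds a second methyl group and a double bond to a nitrogen with one hydrogen. The isocyano group is attached through N9, which has a triple bond to the terminal carbon C5. As drawn, N9 carries a formal positive charge and C5 a formal negative charge. C5 bears nothing else. In this step C4-N9 breaks and C4-C5 forms, so the group on C4 swaps its point of attachment from nitrogen to carbon. The new bond in the product is C4-C5: C4 now bears a cyano group through C5, N9 is the terminal atom, and the formal charges are gone. Both barriers are electronic energies in the gas phase, counted from the minimum at the reactant end of the path, on geometries from B3LYP-D3(BJ)/def2-SVP. +0.3 kcal/mol: by so much this step's barrier moves from B3LYP/def2-SVP, 37.9 kcal/mol, to B3LYP-D3(BJ)/def2-SVP, 38.2 kcal/mol. Over 155 steps of the class, computed alike, that change has a median of +0.3 kcal/mol; its middle eight tenths run from -0.3 kcal/mol to +0.8 kcal/mol: this step lies inside that span. In the median the class hardly moves, by +0.3 kcal/mol: what matters is the allowance; for a next step of this class computed alike, add the class's median to its barrier at B3LYP/def2-SVP and allow 0.6 kcal/mol either way for the barrier at B3LYP-D3(BJ)/def2-SVP: eight of ten or more of the counted steps lay inside. This step itself: 37.9 kcal/mol at B3LYP/def2-SVP against 38.2 kcal/mol at B3LYP-D3(BJ)/def2-SVP, 0.3 kcal/mol apart; with the median added 38.2 kcal/mol, 0.0 kcal/mol apart: within the allowance. The 155 steps counted include this step.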